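The one bond that has to be made in `C[C:4]#[N+:8][CH-:3]/[C:6](C)=[N:7]/c1cccc(C#N)c1>>C[c:4]1[n:8][cH:3][c:6](C)[n:7]1-c1cccc(C#N)c1` is C4-N7, and no bond has to break outright. As drawn, from left to right, this step is a ring closure of a C-imidoyl nitrile ylide to an imidazole. In the reactant, C4 carries a methyl group and a triple bond to the formally positive N8. N8 is bonded to C3, the formally negative carbon, which bears one hydrogen and is bonded to C6. C6 carries the second methyl group and a double bond to N7, and N7 bears the phenyl ring with its cyano group. C4 and N7 are thus the two ends of an open chain, C4, N8, C3, C6, N7, so joining them closes a ring. The product is drawn with a five-membered ring. In that ring C6-N7 drops to a single bond and C3-C6 rises to a double bond, while C4-N8, drawn triple in the reactant, stands as a ring bond.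

How close have the two chain ends come at the transition state, and how far has the new bond got? Do the three neighbouring bonds show any change there? By bond order is meant the Wiberg bond order in the IAO basis, by charge the IAO charge, at B3LYP-D3(BJ)/def2-SVP. The transition state has C4-N7 at 2.61 Å at the transition state, against C4-N7 at 1.39 Å at the product end of the path. C4-N7 stands at 8% of its change in bond order at the transition state. The optimised structure has C3-C6 with a bond order of 1.21, C4-N8 with a bond order of 2.17 and C6-N7 with a bond order of 1.60. The saddle point is early.

Does either end of the new bond change its charge on the way to this point? The path carries a charge of 0.07 e on C4 at the reactant end of the path, then a charge of 0.13 e on C4 at the transition state. The other end has a charge of -0.33 e on N7 at the reactant end of the path, then a charge of -0.34 e on N7 at the transition state.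

How high is the climb to the saddle point, and where does the step end? Unless something else is named, an energy here is an electronic energy at ωB97M-V/def2-TZVP on geometries from B3LYP-D3(BJ)/def2-SVP in the gas phase, and a barrier is counted from the reactant at its lowest located minimum. The calculation finds a barrier in electronic energy above the reactant at its lowest located minimum at ωB97M-V/def2-TZVP//B3LYP-D3(BJ)/def2-SVP in the gas phase that comes to 1.1 kcal/mol. The step closes with a reaction energy of -61.6 kcal/mol in electronic energy between the separate, relaxed molecules of the two sides at ωB97M-V/def2-TZVP//B3LYP-D3(BJ)/def2-SVP in the gas phase.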